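`O=C1CC[C@H]2C[C@@H]1CC[C:3]2=[O:1].[RuH2:6]<-1<-2(<-[NH:4](CC[P]1(C(C)C)C(C)C)CC[P]2(C(C)C)C(C)C)<-[C-]#[O+]`

A: The organic partner is a bridged bicyclic diketone, whose carbonyl carbon C3 carries O1, and it sits beside a ruthenium complex. Here is the step. `O=C1CC[C@H]2C[C@@H]1CC[C:3]2=[O:1].[RuH2:6]<-1<-2(<-[NH:4](CC[P]1(C(C)C)C(C)C)CC[P]2(C(C)C)C(C)C)<-[C-]#[O+]>>O=C1CC[C@H]2C[C@@H]1CC[C@@H:3]2[O-:1].[RuH+:6]<-1<-2(<-[P](C(C)C)(CC[NH:4]2CC[P]1(C(C)C)C(C)C)C(C)C)<-[C-]#[O+]`

B: At the start the two molecules lie together as a single complex. At the start Ru6 holds carbon monoxide and an amine pincer with two diisopropylphosphino arms, and two hydrides complete the set around the metal, one of them H6. The pincer nitrogen N4 carries H4 as well as its two arms. Arrows in the drawing mark ligands that give both electrons of the bond.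

A: What changes in the step?

B: The step is a hydride transfer from ruthenium to a carbonyl carbon, which gives an ion pair. In the drawing C3-H6 forms while Ru6-H6 breaks. In the product form C3 carries both O1 and the former H6, the second carbonyl stays as drawn, and the metal keeps its other hydride, carbon monoxide and the pincer.

A: Both geometries and energies were computed with OrbMol v2, which is a neural network potential. Let us take the forecast in its turn.

B: The forecaster had the structures, the type of step, the method and a remark on the start, and no number. The forecaster assumed that the two hydrides sat opposite each other and judged H6 loosely bound and strongly hydridic. It reasoned that the electron-rich phosphine arms made up for what carbon monoxide withdrew, leaving a good hydride donor. It expected H4 to hydrogen-bond to O1, activating the carbonyl and then holding the developing alkoxide, in a concerted-looking but asynchronous outer-sphere transfer with the proton staying on nitrogen. It judged the ketone a fairly unstrained ring carbonyl with a somewhat hindered face, and it gave the remote second carbonyl only a slight inductive pull and the isopropyl groups some steric cost offset by dispersion contact. It reasoned that separating charge was costly, but that the hydrogen bond and the attraction to the cationic metal, which also gained a vacant site, kept the pair together and left the step mildly uphill. It expected a modest barrier, given the activated hydride and the assisted oxygen. Because the step was uphill, it judged that the saddle came somewhat late, with Ru6-H6 stretched and C3-H6 well advanced.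

A: What did the calculation find for the moving hydrogen?

B: At the transition state C3-H6 is 1.61 Å, and Ru6-H6 measures 1.78 Å at the transition state. The guess for C3-H6 at the saddle point, 1.50 Å, proved 0.11 Å too short, and the guess for Ru6-H6 at the transition state, 1.85 Å, lay 0.07 Å too long. The angle Ru6-H6-C3 measures 145° at the transition state.

A: And around O1 and the pincer nitrogen?

B: O1···H4 is 1.91 Å at the saddle point, and the angle N4-H4-O1 is 147° in the transition state. N4-H4 is 1.03 Å at the saddle point. O1-C3 is 1.25 Å in the transition state. At the transition state Ru6-N4 measures 2.18 Å.

A: And in the product form?

B: The step ends at an ion pair, in which O1 is held by H4 on N4. At the end H6 still bridges to Ru6, though no bond is drawn. Bond lengths at the start and the end are left out, as too few were checked.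

A: Now the energies. OrbMol v2 aims to copy ωB97M-V/def2-TZVPD; a small network taught at this level on like steps corrected the electronic energies.

B: Zero-point energy is missing from the electronic energies, while a hydrogen moves in this step.

A: Barriers are counted from the first minimum, in gas-phase electronic energy.

B: The calculation returns an 11.1 kcal/mol barrier. The start is one located arrangement of the partners, in one conformer, which need not be the lowest. The second minimum sits 7.6 kcal/mol above the first, which leaves a return barrier of 3.5 kcal/mol.

A: Then the verdicts on the energies. On the barrier the forecaster said 11.0 kcal/mol, which is 0.1 kcal/mol too low. The guess for the end minus the start, 7.0 kcal/mol, ended up 0.6 kcal/mol too low.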